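Read the drawn structures: `O=C1N(CCN(C1)c1c[n:8][nH]c(=O)c1Cl)CC1CCOCC1.C[CH2:4][Br:3]>>[n+:8]1([nH]c(c(c(c1)N1CC(=O)N(CC2CCOCC2)CC1)Cl)=O)[CH2:4]C.[Br-:3]`. The substrate carries a six-membered ring with two adjacent nitrogens. Going round that ring from N8, there is a carbon with a hydrogen, a carbon bearing the nitrogen of a second ring, a carbon with a chlorine, a carbonyl carbon, and then the second ring nitrogen, which has a hydrogen. In the bromoethane, C4 bears Br3, two hydrogens and a methyl group. N8-C4 forms and C4-Br3 breaks. As drawn, the step is an SN2 attack on an alkyl halide by a pyridine-type nitrogen.

The forecaster judged N8 to be a poor nucleophile because of its neighbour in the ring and the carbonyl and chlorine on that ring. It reasoned that nothing would stabilise the separating cation and anion. It also reasoned that the large substrate could stabilise the developing ion pair. Bromide was expected to be a good leaving group, and that should keep the climb in check. The forecaster pictured a late transition state with the carbon-bromine bond greatly stretched. It expected the forming bond to be fairly advanced but longer than a finished one.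

Now the two bonds. The bromoethane has C4-Br3 of length 1.96 Å at the path's start, and the product has N8-C4 of length 1.49 Å at the product end. Between these two pictures, the computed structure has lengths of 1.88 Å for N8-C4 and 2.64 Å for C4-Br3 at the saddle point, with an angle N8-C4-Br3 of 158° at the saddle point. For the forming bond, the blind guess of 1.97 Å for N8-C4 in the transition state turned out 0.09 Å too long. The guess of 2.50 Å for C4-Br3 ended up 0.14 Å too short.

GFN2-xTB gave charges and Wiberg bond orders. How far have the two bonds changed? The computation returns an N8-C4 bond order of 0.44 in the transition structure beside a C4-Br3 bond order of 0.40. Which partner gives electrons? The substrate has given up charge at the saddle point, and the bromoethane has taken up charge at the transition state.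

How high is the climb? The source of both geometries and energies is OrbMol v2 (a neural network potential). Counting starts at the separated molecules, in gas-phase electronic energy, where nothing else is named. The climb comes out as a barrier of 35.3 kcal/mol. The blind guess of 27.0 kcal/mol for the barrier ended up 8.3 kcal/mol too low. The path was followed from one starting conformer. The potential was trained to match ωB97M-V/def2-TZVPD.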